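In `N#CC[C:6]#[N+:2][S-:3].C[C:7](C)=[N:5]C(F)(F)F>>C[C:7]1(C)[S:3][N:2]=[C:6](CC#N)[N:5]1C(F)(F)F` the bonds to be made are C6-N5 and S3-C7, and what has to go is one bond each out of the multiple bonds C6-N2 and N5-C7. As drawn, from left to right, this step is a 1,3-dipolar cycloaddition of a nitrile sulfide to an imine. The nitrile sulfide, `N#CC[C:6]#[N+:2][S-:3]`, is an open chain: a cyano group, a methylene, then C6, joined by a triple bond to N2, which carries S3 at the end of the chain. As drawn, N2 bears a formal plus charge and S3 a formal minus charge. The methylene that bears the cyano group is the one substituent on C6. The imine, `C[C:7](C)=[N:5]C(F)(F)F`, has a double bond between N5 and C7. Two methyl groups sit on C7, and a trifluoromethyl group sits on N5. The two molecules join one to one, and the product holds every atom of both. That product, `C[C:7]1(C)[S:3][N:2]=[C:6](CC#N)[N:5]1C(F)(F)F`, contains one five-membered ring and carries no formal charges. Its ring runs from C7 to S3, on to N2 and C6, then through N5 back to C7. C6-N2 is a double bond on the product side, and N5-C7 drops to a single bond. One set of geometries, optimised at B3LYP-D3(BJ)/def2-SVP, serves both levels; the energies are electronic, in the gas phase; reaction energies are differences between the separate, relaxed molecules of the two sides. For this step the calculation gives a reaction energy of -43.3 kcal/mol at B3LYP-D3(BJ)/def2-SVP and of -47.6 kcal/mol at ωB97M-V/def2-TZVP; that is a shift of -4.3 kcal/mol. Over 69 counted steps of this class, the median shift is -5.4 kcal/mol, with eight of ten between -6.8 kcal/mol and -4.4 kcal/mol; among those counted, this step lies over that span. For a further step in this class, the class's rule gives its reaction energy at ωB97M-V/def2-TZVP as the one at B3LYP-D3(BJ)/def2-SVP less 5.4 kcal/mol, allowing 1.4 kcal/mol, as far as that span reaches from the median; that margin is on the change of level alone. Applied to this step, the rule turns -43.3 kcal/mol into -48.7 kcal/mol (less 5.4 kcal/mol), against -47.6 kcal/mol at ωB97M-V/def2-TZVP; the difference, 1.1 kcal/mol, is inside the margin; a step beyond the span's end nearer the median can still lie inside the margin, which is the span's longer side.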